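`COC(=O)C[N+:6]([BH-:5](C)C)=[CH2:4]`

What does it take to make H5-C4 and break B5-H5 in `COC(=O)C[N+:6]([BH-:5](C)C)=[CH2:4]>>COC(=O)C[N:6]([B:5](C)C)[CH3:4]`, and how high is the barrier of that step?

The step drawn here, read from left to right, is a hydride shift from boron to carbon in the Lewis adduct of a borane and an imine. The step starts from the Lewis adduct of the borane and the imine, and the B-N bond stays; the saddle point and the path are computed here for that adduct alone, in the gas phase.

The answer starts from the reactant, `COC(=O)C[N+:6]([BH-:5](C)C)=[CH2:4]`. Its nitrogen N6 carries the formal positive charge and has three neighbours: C4, joined to it by a double bond; B5, joined by a single bond; and a methylene carbon that carries the methyl ester group. C4 is a terminal methylene carbon, bearing two hydrogens besides N6. B5 carries the formal negative charge and has four neighbours: two methyl groups, N6 and H5. In the same step C4-N6 drops to a single bond. The product, `COC(=O)C[N:6]([B:5](C)C)[CH3:4]`, has no formal charges. What is new in it is a methyl group at C4, which now bears three hydrogens, a nitrogen N6 with three single bonds, and a boron B5 with three neighbours.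

Both barriers are electronic energies in the gas phase, counted from the reactant at its lowest located minimum, on geometries from B3LYP-D3(BJ)/def2-SVP. At B3LYP/def2-SVP this step's barrier is 26.2 kcal/mol, at B3LYP-D3(BJ)/def2-SVP 27.3 kcal/mol: a move by +1.1 kcal/mol. In its class 108 steps are computed alike, median move 0.0 kcal/mol; eight of ten of those steps lie between -0.5 kcal/mol and +0.6 kcal/mol: this step lies over the upper end of that span. A small median move, 0.0 kcal/mol: the allowance is what to mind; the B3LYP-D3(BJ)/def2-SVP barrier of a next step computed alike is estimated from its B3LYP/def2-SVP barrier by adding the class's median, and 0.6 kcal/mol is the allowance: in the class itself that held for eight of ten or more of the steps. By themselves this step's two barriers differ by 1.1 kcal/mol; with the median added the sum reads 26.2 kcal/mol and misses by 1.1 kcal/mol: outside the allowance. The 108 steps counted include this step.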